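I start with what is drawn. The ethylthio member is `O=c1o[cH:1][cH:7][cH:3][cH:2]1.CCS[CH:8]=[CH2:6]>>CCS[C@H:8]1[C@H:1]2OC(=O)[C@H:2]([CH:3]=[CH:7]2)[CH2:6]1`. The cyclopropyl member is `O=c1o[cH:1][cH:7][cH:3][cH:2]1.C1CC1[CH:8]=[CH2:6]>>O=C1O[C@H:1]2[CH:7]=[CH:3][C@@H:2]1[CH2:6][C@H:8]2C1CC1`. The ring `O=c1[cH:2][cH:3][cH:7][cH:1]o1` is the same in both. It is a lactone ring of six atoms. C1 sits next to the ring oxygen. C2 sits next to the carbonyl carbon. These two ring carbons take the new bonds.

Now the alkene. C6 is a bare methylene end in both members. C8 carries the group that varies. In one member a sulfur atom is bonded directly to C8, with the ethyl group beyond it. In the other a carbon of the cyclopropyl ring is bonded to C8. The change therefore sits right on an atom that gains a bond. Nothing else differs between the two members.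

I commit to that reading before any number. Two bonds form, C2-C6 and C1-C8. C6-C8 drops to a single bond. C2-C3 and C7-C1 drop to single bonds, and C3-C7 rises to a double bond.

The forecaster reasoned that the lactone ring would draw electrons from its partner. It argued that a partner donating into its own double bond should reach the transition state more easily. It thought that the sulfur lone pair would donate strongly, and it judged the cyclopropyl ring a moderate donor. The forecaster expected the ethylthio member to have the lower barrier. It also guessed the size of that margin.

Read every energy as electronic energy at ωB97M-V/def2-TZVP on geometries from B3LYP-D3(BJ)/def2-SVP in the gas phase unless the sentence names something else, and every barrier as measured from the separated molecules. The blind forecast that the ethylthio member would have the lower barrier does not hold: the barrier in electronic energy above the separated molecules at ωB97M-V/def2-TZVP//B3LYP-D3(BJ)/def2-SVP in the gas phase for the ethylthio member, 22.9 kcal/mol, is higher than that for the cyclopropyl member, 21.5 kcal/mol. On the margin, the blind forecast of 2.5 kcal/mol for the gap by which the ethylthio member would lie below the other, both barriers taken in electronic energy above the separated molecules at ωB97M-V/def2-TZVP//B3LYP-D3(BJ)/def2-SVP in the gas phase, came out 3.9 kcal/mol too large. Setting member against member, the barrier in electronic energy above the separated molecules at ωB97M-V/def2-TZVP//B3LYP-D3(BJ)/def2-SVP in the gas phase of the ethylthio member lies 1.4 kcal/mol above that of the cyclopropyl member.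

Now I look at each transition state. Bond orders are Wiberg bond orders in the IAO basis and charges are IAO charges, at B3LYP-D3(BJ)/def2-SVP. The group stands on C8. The bond to ask about is C1-C8, then C2-C6. At the transition state of the ethylthio member, C2-C6 and C1-C8 are about equally far along. At the transition state of the cyclopropyl member, C2-C6 and C1-C8 are about equally far along.

How do the two members compare across the reacting atoms? The two members are about the same in the share of its change in bond order that C2-C6 has made, the share of its change in bond order that C1-C8 has made, the charge on C2, the charge on C1 and the charge on C6, all at the transition state.

I still have C8 itself, the atom with the group on it. The charge on C8 at the transition state of the ethylthio member, -0.26 e, is more negative than that at the transition state of the cyclopropyl member, -0.13 e.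

Where does each step end? I take each product against its separate reactants. The reaction energy in electronic energy between the separate, relaxed molecules of the two sides at ωB97M-V/def2-TZVP//B3LYP-D3(BJ)/def2-SVP in the gas phase for the cyclopropyl member, -30.5 kcal/mol, is lower than that for the ethylthio member, -27.6 kcal/mol.

I go back to the barriers once more, and the barrier in electronic energy above the separated molecules at B3LYP-D3(BJ)/def2-SVP in the gas phase for the cyclopropyl member, 17.6 kcal/mol, and that for the ethylthio member, 18.1 kcal/mol, are about the same.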